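What sits on the atoms that react? Read it off the drawing with me: `c1ccc([N-:8][N+:5]#[CH:4])cc1.C[C:1]#[C:9]c1ccco1>>C[c:1]1[n:8](-c2ccccc2)[n:5][cH:4][c:9]1-c1ccco1`. As drawn, from left to right, this step is a 1,3-dipolar cycloaddition of a nitrile imine to an alkyne.

Take `[CH:4]#[N+:5][N-:8]c1ccccc1`. Its chain has three atoms: N8 carries a phenyl ring and the formal negative charge, N5 in the middle carries the formal positive charge, and C4 at the other end carries one hydrogen and is triply bonded to N5. Now take `C[C:1]#[C:9]c1ccco1`. Here C1 and C9 are the two carbons of the triple bond: C1 carries a methyl group, and C9 carries a furan ring, attached through the ring carbon beside the oxygen.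

Which end meets which? The labels tell you: C4-C9 forms, joining the carbon with the hydrogen to the carbon with the furan ring, and N8-C1 forms, joining the nitrogen with the phenyl ring to the carbon with the methyl group. What becomes of the triple bonds? C4-N5 and C9-C1 each drop to a double bond, if you draw the product with alternating bonds.

And what is new in the product? A five-membered ring closes, and it holds no formal charges. N8 now bears C1 as well as its phenyl ring, C1 bears N8 as well as its methyl group, C9 bears C4 as well as its furan ring, and C4 bears C9 as well as its hydrogen.

Electronic energies in the gas phase, barriers from the separated molecules; both levels on geometries from B3LYP-D3(BJ)/def2-SVP. This step's barrier is 12.2 kcal/mol at B3LYP/def2-SVP and 4.5 kcal/mol at B3LYP-D3(BJ)/def2-SVP: it moves by -7.7 kcal/mol. Among the 112 steps of its class computed alike the median move is -6.0 kcal/mol; between -7.6 kcal/mol and -4.8 kcal/mol lie eight of ten: this step lies under the lower end of that span. The barrier at B3LYP/def2-SVP with the class's median added came within 1.6 kcal/mol of the barrier at B3LYP-D3(BJ)/def2-SVP in eight of ten or more of these steps: allow for as much on a next step of the class. This step's own two misses: 7.7 kcal/mol with nothing added, 1.7 kcal/mol with the median added (6.2 kcal/mol against 4.5 kcal/mol); the second is outside the allowance. The 112 steps counted do not include this step.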